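`[CH:7](=[CH2:5])COc1c(c(cc(C(=O)O[C@H]2[C@H](NC(=O)c3ccc(cc3)O)CNCCC2)[c:2]1)O)[C@H]1c2c(O)cccc2C(=O)O1`

The bonds at issue are C5-C2 and C5-C7, in the step drawn as `[CH:7](=[CH2:5])COc1c(c(cc(C(=O)O[C@H]2[C@H](NC(=O)c3ccc(cc3)O)CNCCC2)[c:2]1)O)[C@H]1c2c(O)cccc2C(=O)O1>>c1(O)ccc(cc1)C(=O)N[C@H]1[C@@H](CCCNC1)OC(c1cc(c(c2[c:2]1[CH2:5][CH:7]CO2)[C@H]1c2c(cccc2O)C(=O)O1)O)=O`. C5-C2 forms, C5-C7 becomes single, and no bond is drawn as breaking. As drawn, the step is an attack of an aryl radical on an allyl group that closes a six-membered ring. On the left, C2 is a carbon of a benzene ring that carries no hydrogen and bears the unpaired electron. Its neighbours in that ring are the carbon holding the ester group and the carbon holding the allyl ether oxygen. C5 is the terminal methylene of the allyl group, and C7 is the inner alkene carbon, tied through a methylene to that oxygen. On the right, C7 bears the unpaired electron, and the new ring contains C2, C5, C7, that methylene, the oxygen and the aryl carbon attached to it.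

How close do C5 and C2 come at the saddle point, and how long is C5-C7 there? The alkene bond gives a reference: the calculation shows a C5-C7 separation of 1.32 Å at the path's start. The saddle-point geometry has a C5-C2 distance of 2.33 Å at the transition state alongside C5-C7 at 1.34 Å in the transition structure. For comparison, the ring-closed structure has a C5-C2 separation of 1.52 Å at the product end of the path and C5-C7 at 1.49 Å at the end of the path. These are distances in three separate structures, and they carry no information about motion between them.

For the energies, the measure is gas-phase free energy (Grimme's treatment of low modes, at 298 K and 1 atm), from the minimum at the start of the path. OrbMol v2 (a neural network potential) produced geometries and energies. How large is the barrier, and where does the step finish? Closing the ring costs a 4.5 kcal/mol barrier. The step comes out with a -35.4 kcal/mol reaction energy from the first minimum to the last. The path was traced from one initial conformer. The potential was trained to match ωB97M-V with def2-TZVPD.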